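`C[C:3](=[S:4])[O:8][c:6]1ccccc1-c1cc(F)cc(F)c1`

One position varies in this series: the ring carbon bonded to C6, where twelve groups are tried, namely 3,5-difluorophenyl, propyl, 4-bromophenyl, 2-chlorophenyl, 3-cyanophenyl, 4-pyridyl, nitro, pentafluorophenyl, acetyl(methyl)amino, phenoxy, 4-fluorophenyl and methoxymethyl. The rest of the molecule is the same throughout, and the 3,5-difluorophenyl member may stand as the drawn case: `C[C:3](=[S:4])[O:8][c:6]1ccccc1-c1cc(F)cc(F)c1>>C[C:3]([S:4][c:6]1ccccc1-c1cc(F)cc(F)c1)=[O:8]`. Read from left to right, the aromatic ring passes from oxygen to sulfur. In every member the new bond C6-S4 forms and C6-O8 breaks, in the same step. Around C3, O8-C3 gains double-bond character and C3-S4 drops to a single bond.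

As drawn, the groups sort by the atom that ties them to the ring. Seven are six-membered rings joined through a ring carbon: 3,5-difluorophenyl, 4-bromophenyl, 2-chlorophenyl, 3-cyanophenyl, 4-pyridyl, pentafluorophenyl and 4-fluorophenyl. Among these seven, 2-chlorophenyl and pentafluorophenyl carry a halogen beside the linking bond, and the other five carry hydrogen there. Propyl and methoxymethyl are joined through a chain carbon. Nitro and acetyl(methyl)amino are joined through nitrogen, and phenoxy through oxygen.

Two questions are open. How high is the barrier in each member, and which other quantity changes along with it? Here the level is ωB97M-V/def2-TZVP//B3LYP-D3(BJ)/def2-SVP in the gas phase, energies are told in electronic energy and a barrier is measured from the reactant at its lowest located minimum, save where something else is named. The calculation places the members in rising order of the barrier in electronic energy above the reactant at its lowest located minimum at ωB97M-V/def2-TZVP//B3LYP-D3(BJ)/def2-SVP in the gas phase: the nitro member, 37.4 kcal/mol; the acetyl(methyl)amino member, 43.5 kcal/mol, and the 2-chlorophenyl member, 43.6 kcal/mol, and the methoxymethyl member, 43.6 kcal/mol, and the pentafluorophenyl member, 43.6 kcal/mol, and the 3,5-difluorophenyl member, 43.9 kcal/mol, and the 3-cyanophenyl member, 44.0 kcal/mol, and the phenoxy member, 44.1 kcal/mol, and the 4-pyridyl member, 44.2 kcal/mol, and the 4-bromophenyl member, 44.3 kcal/mol, and the 4-fluorophenyl member, 44.4 kcal/mol, and the propyl member, 44.4 kcal/mol, about the same. Those values span a range of 7.0 kcal/mol between the lowest and the highest value of the barrier in electronic energy above the reactant at its lowest located minimum at ωB97M-V/def2-TZVP//B3LYP-D3(BJ)/def2-SVP in the gas phase in the series.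

The reaction energy is one quantity to ask about, and the pair joined through nitrogen offers a direct comparison. For this pair the computed values are a reaction energy for the nitro member of -11.8 kcal/mol in electronic energy between the reactant and the product, each at its lowest located minimum at ωB97M-V/def2-TZVP//B3LYP-D3(BJ)/def2-SVP in the gas phase, and a reaction energy for the acetyl(methyl)amino member of -12.1 kcal/mol in electronic energy between the reactant and the product, each at its lowest located minimum at ωB97M-V/def2-TZVP//B3LYP-D3(BJ)/def2-SVP in the gas phase.

Next comes the geometry of the saddle point, one pair at a time. The optimised structures of the pair joined through nitrogen have lengths of 2.15 Å for C6-S4 and 1.76 Å for C6-O8 at the transition state of the nitro member, and lengths of 2.29 Å for C6-S4 and 1.87 Å for C6-O8 at the transition state of the acetyl(methyl)amino member. The pair joined through a chain carbon has lengths of 2.33 Å for C6-S4 and 1.91 Å for C6-O8 at the transition state of the propyl member, and lengths of 2.30 Å for C6-S4 and 1.87 Å for C6-O8 at the transition state of the methoxymethyl member.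

Lengths leave open how much of each bond change has taken place. By bond order is meant the Wiberg bond order in the IAO basis, at B3LYP-D3(BJ)/def2-SVP. How far has the forming bond C6-S4 come at the transition state? In rising order of the share of its change in bond order that C6-S4 has made at the transition state: the propyl member, 51%, and the 2-chlorophenyl member, 52%, and the 4-fluorophenyl member, 52%, and the methoxymethyl member, 52%, and the 3,5-difluorophenyl member, 53%, and the 3-cyanophenyl member, 53%, and the 4-bromophenyl member, 53%, and the 4-pyridyl member, 53%, and the acetyl(methyl)amino member, 53%, and the pentafluorophenyl member, 53%, and the phenoxy member, 53%, about the same; the nitro member, 62%. And the breaking bond, C6-O8? In rising order of the share of its change in bond order that C6-O8 has made at the transition state: the nitro member, 48%; the phenoxy member, 54%, and the 2-chlorophenyl member, 55%, and the 3,5-difluorophenyl member, 55%, and the 3-cyanophenyl member, 55%, and the 4-pyridyl member, 55%, and the acetyl(methyl)amino member, 55%, and the methoxymethyl member, 55%, and the pentafluorophenyl member, 55%, and the 4-bromophenyl member, 56%, and the 4-fluorophenyl member, 56%, and the propyl member, 57%, about the same.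

How evenly do the two bonds change in each member? In rising order of the synchronicity at the transition state: the nitro member, 0.88; the propyl member, 0.94, and the 2-chlorophenyl member, 0.97, and the 4-bromophenyl member, 0.97, and the 4-fluorophenyl member, 0.97, and the 3,5-difluorophenyl member, 0.98, and the 3-cyanophenyl member, 0.98, and the 4-pyridyl member, 0.98, and the methoxymethyl member, 0.98, and the pentafluorophenyl member, 0.98, and the acetyl(methyl)amino member, 0.99, and the phenoxy member, 0.99, about the same. The mean over both bonds can be set out for the two members from different groups. On average the two forming and breaking bonds stand at 55% of their change in bond order at the transition state of the nitro member, and on average the two forming and breaking bonds stand at 54% of their change in bond order at the transition state of the propyl member. For the one group joined through oxygen, C6-O8 and C6-S4 are about equally far along at the transition state of the phenoxy member.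

Where, then, does the saddle point stand along the path? The transition state is central in all twelve members.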